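We start with what the forecaster could see: the drawn structures, the bonds that change, the level and the medium. It could see no number from the calculation. Let us put the same drawing on the board: `CS[C:11]1=[CH:7][C@H:5]2[CH:1]=[CH:3][C@:2]1(C)[O:9][C:8]2=O>>CS[c:11]1[c:2](C)[cH:3][cH:1][cH:5][cH:7]1.O=[C:8]=[O:9]`. As drawn, from left to right, this step is a retro-Diels-Alder loss of carbon dioxide from the bicyclic adduct of a 2-pyrone and an alkyne.

We read the left side slowly. Counting round the carbocycle from C2, we pass C3, C1, C5, C7 and C11 and come back to C2, which makes six ring atoms. C1-C3 and C7-C11 are drawn double. C2 is a bridgehead carrying the methyl group, and its neighbour C11 carries the methylthio group. C5, the other bridgehead, carries one hydrogen. The lactone bridge from C2 to C5 runs through O9 and C8, and C8 also carries the carbonyl oxygen. Two bonds break, C5-C8 and C2-O9. On the right we have carbon dioxide and a benzene ring with the methyl and methylthio groups on neighbouring carbons.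

The forecaster reasoned that the new benzene ring and the release of a very stable small molecule should make the step strongly downhill. It concluded that the transition state should lie early, with both bridge bonds only moderately stretched. The forecaster argued that the two bonds should differ. It expected the methyl and methylthio groups to support positive character at C2, probably mistakenly for the methylthio group, which from C11 cannot stabilise that charge by resonance, and it expected O9 to carry the complementary negative character. The forecaster judged the carbon-oxygen bond to be the weaker and more polar of the two. It therefore expected C2-O9 to be stretched further than C5-C8 at the transition state. The forecaster reasoned that two sigma bonds must break before the ring gains its full stabilisation, so it expected some barrier to remain. It also expected the driving force and the sulfur substituent to pull that barrier down.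

Now we turn to the calculation, which locates a saddle point with a single imaginary frequency of 528i cm-1. C5-C8 makes up 46% of the stretching of the two breaking bonds in the imaginary mode, and C2-O9 makes up 54% of the stretching of the two breaking bonds in the imaginary mode.

We take the carbon-carbon bond of the bridge now. The optimised structures have a C5-C8 distance of 1.55 Å at the reactant end of the path and a C5-C8 distance of 1.73 Å at the transition state. The forecast of 2.05 Å for C5-C8 was 0.32 Å too long.

The oxygen side of the bridge comes next, with a C2-O9 distance of 1.47 Å at the reactant end of the path and a C2-O9 distance of 1.95 Å at the transition state. The forecast of 2.15 Å for C2-O9 was 0.20 Å too long.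

A word on terms: by bond order is meant the Wiberg bond order in the IAO basis, by charge the IAO charge, at B3LYP-D3(BJ)/def2-SVP. At the saddle point the two bridge bonds carry a C5-C8 bond order of 0.67 at the transition state and a C2-O9 bond order of 0.42. Inside the departing bridge we find an O9-C8 bond order of 1.39. In the six-membered ring, the two bonds drawn double carry a C1-C3 bond order of 1.72 and a C7-C11 bond order of 1.66. The ring bonds at C5 carry a C5-C1 bond order of 1.10 and a C5-C7 bond order of 1.08. Those at C2 carry a C3-C2 bond order of 1.15 and a C2-C11 bond order of 1.11.

We can now place the saddle point on the path. Counted from end to end, C5-C8 stands at 26% of its change in bond order, and C2-O9 stands at 52% of its change in bond order. The two breaking bonds have made 39% of their change in bond order on average. The blind forecast that the transition state would be early holds: the saddle point is early.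

That leaves the energies, and we fix the convention on the board. Unless something else is named, an energy here is an electronic energy at ωB97M-V/def2-TZVP on geometries from B3LYP-D3(BJ)/def2-SVP in the gas phase, and a barrier is counted from the reactant at its lowest located minimum. For the whole step the calculation has a reaction energy of -39.9 kcal/mol in electronic energy between the separate, relaxed molecules of the two sides at ωB97M-V/def2-TZVP//B3LYP-D3(BJ)/def2-SVP in the gas phase.

How high is the climb to the saddle point? On the geometries optimised at B3LYP-D3(BJ)/def2-SVP, the saddle point's and those of the minima on both sides, the barrier in electronic energy above the reactant at its lowest located minimum in the gas phase comes to 14.0 kcal/mol at B3LYP-D3(BJ)/def2-SVP, 19.4 kcal/mol at M06-2X/def2-TZVP, 19.1 kcal/mol at ωB97X-D/def2-SVP, 17.6 kcal/mol at ωB97X-D/def2-TZVP and 19.0 kcal/mol at ωB97M-V/def2-TZVP. The blind forecast of 27.0 kcal/mol for the barrier in electronic energy above the reactant at its lowest located minimum at ωB97M-V/def2-TZVP//B3LYP-D3(BJ)/def2-SVP in the gas phase was 8.0 kcal/mol too high.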